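`CC1(C)C[C@H:3]2[CH:9]=[N:5][C@:2]1(C)[N:6]=[N:4]2>>CC1(C)C[CH:3]=[CH:9][N:5]=[C:2]1C.[N:4]#[N:6]`

`CC(=O)[C@@]1(C)C[C@H:3]2[CH:9]=[N:5][C@:2]1(C)[N:6]=[N:4]2>>CC(=O)[C@@]1(C)C[CH:3]=[CH:9][N:5]=[C:2]1C.[N:4]#[N:6]`

Taken from left to right as drawn, each of the two reactions is a retro-Diels-Alder loss of dinitrogen from the bridged adduct of an azine and an alkene or allene.

In both the methyl member and the acetyl member, one bridged bicyclic molecule stands on the left-hand side, and a six-membered ring holding one nitrogen atom, plus a molecule of dinitrogen, stands on the right-hand side. On the left-hand side, the bridgehead atoms C3 and C2 are linked in three ways: through N4 and N6, through C9 and N5, and through a methylene carbon and a quaternary ring carbon. The bonds C2-N6 and N4-C3 are gone on the right-hand side, where N4 and N6 form the dinitrogen and N6-N4 rises to a triple bond. In the ring, C9-N5 drops to a single bond, while C2-N5 and C3-C9 each rise to a double bond. The one changed group stands on the quaternary ring carbon: the methyl member has two methyl groups there, and the acetyl member has one methyl group and one acetyl group. On each side of the reaction, this carbon is next to C2 and is separated from C3 by the methylene carbon.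

Reaction energies are ranked with their signs, the more negative being the lower, and not ranked at 1.0 kcal/mol or less apart; reactants and products keep the structures optimised at B3LYP-D3(BJ)/def2-SVP, where their harmonic frequencies are computed as well; either member's reaction energy is a difference between the separate, relaxed molecules of the two sides: right-hand side less left-hand side; neither the level nor the medium changes: each number is a reaction energy at B3LYP-D3(BJ)/def2-SVP in the gas phase; in the free energies the temperature is 298.15 K and each molecule is an ideal gas at 1 atm; where one molecule becomes two, vibration is traded for the free motion of a further molecule, and the entropy so gained puts the reaction energy in free energy below the electronic one.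

The methyl member has a reaction energy of -31.9 kcal/mol in electronic energy, the acetyl member one of -32.3 kcal/mol: too close to call, the difference being 0.4 kcal/mol.

In free energy the methyl member shows a reaction energy of -47.1 kcal/mol, the acetyl member one of -48.5 kcal/mol; the acetyl member's reaction energy is the lower of the two, by 1.4 kcal/mol.

On paper, the acetyl member's reaction forwards and the methyl member's backwards add up to an exchange, whose energy is the acetyl member's reaction energy less the methyl member's.

From electronic energy to free energy, -15.2 kcal/mol is the shift of the methyl member's reaction energy and -16.2 kcal/mol that of the acetyl member's; the difference between the two changes by 1.0 kcal/mol, from -0.4 kcal/mol to -1.4 kcal/mol.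

In this class, where 416 pairs of 385 reactions are counted, this change of the kind of energy shifts a reaction energy by 15.3 kcal/mol and the difference within a pair by 0.2 kcal/mol, median sizes; in eight pairs out of ten the difference changes by at most 0.4 kcal/mol; of 191 pairs with a lower member in electronic energy, that member is still the lower in free energy in 174, the other one in none, and the call is too close in 17; this pair was itself counted for the class.

Looking ahead to the next pair of this class, take the difference as it stands in electronic energy and use that value in free energy: eight pairs out of ten stay within 0.4 kcal/mol; of the 191 ranked pairs the ranking survives in 174; a difference changes by 0.2 kcal/mol in the median, a reaction energy on its own shifts by 15.3 kcal/mol: at least twice as much; agreement between the two settings is counted; the accuracy of the harmonic treatment is a separate matter.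

The rule, applied to this pair, misses by 1.0 kcal/mol, outside the 0.4 kcal/mol allowed; the call is too close in electronic energy; in free energy the lower reaction energy belongs to the acetyl member.

How often such an estimate holds was counted on some computed cases of the class; for further cases it may hold less often.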